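`CO[CH:3]=[C:9]=O.FC(F)(F)c1cccc([CH:1]=[O:6])c1`

I start with what sits on the reacting atoms. C3 carries a methoxy group and one hydrogen. C9 is its neighbour, the central ketene carbon, with its own oxygen attached. C1 is the aldehyde carbon, joined to an aryl ring. That ring bears a trifluoromethyl group. O6 is the aldehyde oxygen.

I write the step down: `CO[CH:3]=[C:9]=O.FC(F)(F)c1cccc([CH:1]=[O:6])c1>>CO[C@H:3]1[C:9](=O)[O:6][C@@H:1]1c1cccc(C(F)(F)F)c1`.

The step drawn here, read from left to right, is a [2+2] cycloaddition of a ketene with a carbonyl compound to a beta-lactone.

Now the bookkeeping. Two bonds form: C3-C1 and C9-O6. C3-C9 drops to a single bond. C1-O6 drops to a single bond. The ring in the product has four atoms.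

What comes next is the forecaster's reasoning. The forecaster reasoned that the methoxy group would make C3 nucleophilic, which mistakes the cause: C3 owes its nucleophilicity to donation from the ketene oxygen. The forecaster argued that the trifluoromethyl group would make C1 a better electrophile. One would then expect C3 to attack C1 first. O6 should then swing onto C9 to close the ring. The forecaster concluded that the path would run in two stages, with C3-C1 changing before C9-O6. The transition state should be central. The forecaster thought that charge separation with no solvent around would push the barrier up, and that the matched partners would pull it down.

Now I walk the path. What follows is electronic energy at B3LYP-D3(BJ)/def2-SVP in the gas phase wherever nothing else is named, with each barrier counted from the complex of the two partners. Bond orders are Wiberg bond orders in the IAO basis.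

I watch C3-C1 and C9-O6. 2% into the stretch of the path in which the bonds change, the electronic energy at B3LYP-D3(BJ)/def2-SVP in the gas phase stands at 8.4 kcal/mol above the complex of the two partners; C3-C1 is 2.80 Å long (bond order 0.04), C9-O6 is 2.24 Å long (0.11).

Where is the transition state? The transition state lies at 22% of the stretch of the path in which the bonds change. The blind forecast that the transition state would be central does not hold: judged by how far the bond changes have come at the transition state, 25% on average (under 40% early, over 60% late), the transition state is early; the per cent of the stretch says where it lies on the way, which is another measure.

How high is the climb? I take the second method first, on the same geometries, and get a barrier in electronic energy above the complex of the two partners at ωB97M-V/def2-TZVP//B3LYP-D3(BJ)/def2-SVP in the gas phase that comes to 15.8 kcal/mol. The path itself carries a barrier in electronic energy above the complex of the two partners at B3LYP-D3(BJ)/def2-SVP in the gas phase that comes to 11.6 kcal/mol. The blind forecast of 27.0 kcal/mol for the barrier in electronic energy above the complex of the two partners at B3LYP-D3(BJ)/def2-SVP in the gas phase was 15.4 kcal/mol too high.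

Which of the two new bonds moves first? The blind forecast that C3-C1 would change before C9-O6 along the path does not hold: along the path C3-C1 lags behind C9-O6. I pin that down bond by bond: C9-O6 is half changed at 28% of the stretch of the path in which the bonds change, and C3-C1 is half changed at 57% of that stretch.

Next, the shape of the path: the blind forecast that the path would run in two stages does not hold: the path has a single stage.

I go back to C3-C1 and C9-O6 once more. 99% into the stretch of the path in which the bonds change, the electronic energy at B3LYP-D3(BJ)/def2-SVP in the gas phase stands at 18.4 kcal/mol below the complex of the two partners; C3-C1 is 1.67 Å long (bond order 0.85), C9-O6 is 1.38 Å long (1.00).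

At 99% of that stretch the path is not yet at its end: the energy there lies 12.9 kcal/mol above the minimum at the product end of the path. For the whole path I have a reaction energy of -31.3 kcal/mol in electronic energy between the minima at the two ends of the path at B3LYP-D3(BJ)/def2-SVP in the gas phase.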